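I start from the drawing, and here is the step as drawn: `COC(=O)[c:1]1c(=O)o[cH:7][cH:4][cH:5]1.COC[CH:2]=[CH2:9]>>COC[C@H:2]1[C@H:7]2OC(=O)[C@:1](C(=O)OC)([CH:5]=[CH:4]2)[CH2:9]1`. I take the reacting atoms one at a time. C1 sits in the ring of the first molecule and carries the methyl ester group. Its ring neighbours are the lactone carbonyl carbon and C5. C7 sits at the other end of the stretch C1, C5, C4, C7. It carries one hydrogen and is bonded to the ring oxygen and to C4. In the second molecule, C2 carries the methoxymethyl group and C9 is a methylene end.

Now the bonds. Two bonds form: C1-C9 and C7-C2. I trace the new ring in the product: C1, C9, C2, C7, C4, C5 and back to C1. The lactone group stays, now as a bridge between C1 and C7. The ester group stays on C1. C5-C4 rises to a double bond. C1-C5 drops to a single bond, C4-C7 drops to a single bond, and C9-C2 drops to a single bond.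

As drawn, from left to right, this step is a Diels-Alder reaction of a 2-pyrone with an alkene.

One saddle point lies between the two ends. What do I mean when I say its barrier? How high is it? Does the number stay put when the geometries stay and the level of theory changes? And where does the energy stand at the end of the path?

For everything that comes, the level is ωB97M-V/def2-TZVP//B3LYP-D3(BJ)/def2-SVP in the gas phase and the energies are given in electronic energy, unless something else is named; a barrier is counted from the separated molecules. The calculation puts the climb at a 16.9 kcal/mol barrier in electronic energy above the separated molecules at ωB97M-V/def2-TZVP//B3LYP-D3(BJ)/def2-SVP in the gas phase.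

I keep the same structures now and swap the level. The barrier in electronic energy above the separated molecules in the gas phase, always with the saddle point and the minima on both sides as optimised at B3LYP-D3(BJ)/def2-SVP, comes to 12.4 kcal/mol at B3LYP-D3(BJ)/def2-SVP, 23.2 kcal/mol at B3LYP/6-31G(d), 12.8 kcal/mol at M06-2X/6-31G(d), 9.6 kcal/mol at PBE0-D3(BJ)/def2-SVP and 16.9 kcal/mol at ωB97M-V/def2-TZVP.

Next I set three of these levels, one by one, against the level that made the geometries. I begin with the first pair. Going from B3LYP-D3(BJ)/def2-SVP to B3LYP/6-31G(d)//B3LYP-D3(BJ)/def2-SVP, in electronic energy in the gas phase, raises the barrier, counted from the separated molecules, by 10.8 kcal/mol. I turn to the second pair. Going from B3LYP-D3(BJ)/def2-SVP to M06-2X/6-31G(d)//B3LYP-D3(BJ)/def2-SVP, in electronic energy in the gas phase, moves the barrier, counted from the separated molecules, by 0.4 kcal/mol, which counts as about the same. I finish with the third pair. Going from B3LYP-D3(BJ)/def2-SVP to PBE0-D3(BJ)/def2-SVP//B3LYP-D3(BJ)/def2-SVP, in electronic energy in the gas phase, lowers the barrier, counted from the separated molecules, by 2.8 kcal/mol.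

That leaves the end of the path, the bridged product. The step has a reaction energy of -27.3 kcal/mol in electronic energy between the minima at the two ends of the path at ωB97M-V/def2-TZVP//B3LYP-D3(BJ)/def2-SVP in the gas phase. It also has a reaction energy of -19.9 kcal/mol in electronic energy between the minima at the two ends of the path at B3LYP-D3(BJ)/def2-SVP in the gas phase.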